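The bonds at issue in `O=[C:5]=[CH:4]Br.CC(C)(C)[CH:1]=[O:6]>>CC(C)(C)[C@H:1]1[C@H:4](Br)[C:5](=O)[O:6]1` are C4-C1 and C5-O6, which form, and C4-C5 and C1-O6, each of which drops to a single bond. As drawn, from left to right, this step is a [2+2] cycloaddition of a ketene with a carbonyl compound to a beta-lactone. The ketene `O=[C:5]=[CH:4]Br` is bromoketene. Its central carbon, C5, carries two double bonds, one to C4 and one to an unlabelled oxygen atom. C4 bears one hydrogen atom and one bromine atom. The aldehyde `CC(C)(C)[CH:1]=[O:6]` is pivalaldehyde. Its carbonyl carbon, C1, bears one hydrogen atom and a tert-butyl group, and its carbonyl oxygen is O6. The tert-butyl group is joined to C1 through a quaternary carbon that carries three methyl groups. Neither reactant has a formal charge or a stereocentre as drawn. The new bonds join the two molecules at both ends of their reacting double bonds: C4 of the ketene is linked to the carbonyl carbon of the aldehyde, and C5 of the ketene to the carbonyl oxygen. The unlabelled oxygen atom stays double-bonded to C5, and the bromine atom, the tert-butyl group and both hydrogen atoms stay on their carbons. No atom is lost between the two sides of the arrow. The product `CC(C)(C)[C@@H:1]1[O:6][C:5](=O)[C@H:4]1Br` holds a new ring of four atoms, C1, C4, C5 and O6, with a carbonyl group at C5 and O6 as the ring oxygen. C1 and C4 are new stereocentres, each now bearing four different groups, and the product is drawn with a defined configuration at both. In this class two molecules meet at the saddle point; level, geometries and harmonic frequencies: B3LYP-D3(BJ)/def2-SVP, gas phase; both barriers count from the separated molecules. Vibrations keep half a quantum each even at absolute zero: the zero-point energy; its change on the way to the saddle point goes into the barrier. 13.3 kcal/mol in electronic energy, 15.0 kcal/mol with zero-point energy: a correction of +1.7 kcal/mol. In the 380 reactions counted for this class the median correction is +1.6 kcal/mol, four in five from +1.2 kcal/mol to +1.9 kcal/mol. What to try on a further reaction of the class: add 1.6 kcal/mol, allow a margin of 0.4 kcal/mol; at least four cases in five stayed inside that. For this reaction the sum is 14.9 kcal/mol, the computed barrier 15.0 kcal/mol: a gap of 0.1 kcal/mol, inside the margin.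

How often such an estimate holds was counted on some computed cases of the class; for further cases it may hold less often.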